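On the left of `C/[CH:6]=[N:3]/C[NH:5][CH:4]=O>>C[CH:6]([N:3]1C[NH:5]1)[CH:4]=O` stands an open chain with a methyl group on the imine carbon C6 and a formyl group on the amide nitrogen N5.

The steps classed with this one are steps that start from one molecule, taken from two public data sets and computed anew; they share one pattern of bonds with it: a carbon-carbon bond forms, a nitrogen-nitrogen bond forms, a carbon-nitrogen bond breaks and a carbon-nitrogen double bond becomes a single bond. For the class it counts which bonds change and which of them share an atom, nothing else in the molecule; no member has more than 10 non-hydrogen atoms.

In the reactant, C6 carries the methyl group and one hydrogen and is double-bonded to N3. N3 has no hydrogen; its remaining bond goes to a methylene carbon, and that carbon links it to N5. The two nitrogens are therefore one carbon apart in the chain. N5 carries one hydrogen, and C4, the formyl carbon on N5, carries one hydrogen and the oxygen. N5-C4 breaks and C4-C6 forms: the formyl group changes its partner from nitrogen to carbon. N5-N3 forms, and C6-N3 drops to a single bond. At the saddle point the reacting atoms C4, C6, N3 and N5 form a ring of four atoms. The product `C[CH:6]([N:3]1C[NH:5]1)[CH:4]=O` has a new three-membered ring of N3, N5 and the methylene carbon. In it, N3 now bears C6 and N5 bears a hydrogen. C6 now bears the methyl group, a hydrogen, N3 and the formyl carbon C4.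

One level throughout, B3LYP-D3(BJ)/def2-SVP, gas phase, geometries and harmonic frequencies included; in this class one molecule passes through the saddle point; each barrier is taken from the minimum at the reactant end of the path. Zero-point energy is what a molecule's vibrations keep at absolute zero; a barrier takes in its change from starting point to saddle point. This step's barrier goes from 94.8 kcal/mol in electronic energy to 92.7 kcal/mol with zero-point energy: by -2.1 kcal/mol. The class is counted over 32 steps: their median correction is -2.4 kcal/mol, and four in five of them fall between -3.3 kcal/mol and -1.8 kcal/mol; the step told here lies inside that range. Taking 2.4 kcal/mol off the electronic barrier of each of these steps gave the one with zero-point energy to within 0.9 kcal/mol in at least four cases in five: the margin to keep. Here: 92.4 kcal/mol with the median correction, 92.7 kcal/mol by the calculation: 0.3 kcal/mol apart, inside the margin.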